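`FC(F)(F)[C:7]1=[CH:6][C@@H:9](c2ccccc2)[O:4]1`

Notes on one swap: the group on C9. It is a phenyl ring in `FC(F)(F)[C:7]1=[CH:6][C@@H:9](c2ccccc2)[O:4]1` and a fluorine in `F[C@@H]1C=C(C(F)(F)F)O1`, and nothing else differs between the two structures. Both are four-membered rings carrying a trifluoromethyl group.

Map of the ring, for later: O4 is bonded to C7 and C9, C7 carries the trifluoromethyl group and a double bond to C6, and C6 is joined to C9. The swapped group sits directly on a reacting atom.

The phenyl member runs as `FC(F)(F)[C:7]1=[CH:6][C@@H:9](c2ccccc2)[O:4]1>>FC(F)(F)[C:7](/[CH:6]=[CH:9]/c1ccccc1)=[O:4]`, and the fluoro member as `FC(F)(F)[C:7]1=[CH:6][C@@H:9](F)[O:4]1>>FC(F)(F)[C:7](/[CH:6]=[CH:9]/F)=[O:4]`. Reading these: O4-C9 breaks and the ring opens. O4-C7 rises to a double bond, C6-C9 rises to a double bond, C7-C6 drops to a single bond, and each member ends as an open-chain trifluoromethyl ketone with the varied group on the alkene end.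

Open questions for myself: how high is the barrier with each group on C9? What happens at C9 and at the breaking bond in the two transition states? Where does each step end?

Energies next. Unless something else is named, an energy here is an electronic energy at ωB97M-V/def2-TZVP on geometries from B3LYP-D3(BJ)/def2-SVP in the gas phase, and a barrier is counted from the reactant at its lowest located minimum. Across the pair, going from the fluoro member to the phenyl member lowers the barrier in electronic energy above the reactant at its lowest located minimum at ωB97M-V/def2-TZVP//B3LYP-D3(BJ)/def2-SVP in the gas phase by 1.4 kcal/mol, from 20.5 kcal/mol to 19.1 kcal/mol.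

Now the transition state of each member, beginning with the breaking bond O4-C9 and the oxygen at one end of it. By bond order is meant the Wiberg bond order in the IAO basis, by charge the IAO charge, at B3LYP-D3(BJ)/def2-SVP. For that bond and that oxygen, the two members are about the same in the share of its change in bond order that O4-C9 has made and the charge on O4, all at the transition state.

Then C9 itself, the atom that holds the swapped group. At that atom, the charge on C9 at the transition state of the phenyl member, 0.09 e, is more negative than that at the transition state of the fluoro member, 0.37 e. For the position along the path, the transition state is central in both members.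

Now the end of the step, the open-chain ketone in each member. For these two ketones, the reaction energy in electronic energy between the separate, relaxed molecules of the two sides at ωB97M-V/def2-TZVP//B3LYP-D3(BJ)/def2-SVP in the gas phase for the phenyl member, -27.6 kcal/mol, is lower than that for the fluoro member, -22.8 kcal/mol.

Back to the barriers once, as they come from the geometry calculation itself: the barrier in electronic energy above the reactant at its lowest located minimum at B3LYP-D3(BJ)/def2-SVP in the gas phase for the fluoro member, 17.7 kcal/mol, is higher than that for the phenyl member, 14.9 kcal/mol.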